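`COc1ccccc1[C:7]1=[C:2](C#N)[C@H:4]2O[C@@H:5]1[CH:3]=[CH:6]2>>COc1ccccc1[C:7]#[C:2]C#N.o1[cH:4][cH:6][cH:3][cH:5]1`

`CC(=O)N(C)[C:7]1=[C:2](C#N)[C@H:4]2O[C@@H:5]1[CH:3]=[CH:6]2>>CC(=O)N(C)[C:7]#[C:2]C#N.o1[cH:4][cH:6][cH:3][cH:5]1`

Each of the two reactions drawn here, read from left to right, is a retro-Diels-Alder loss of an alkyne from a 7-oxanorbornadiene to a furan.

Common to the 2-methoxyphenyl member and the acetyl(methyl)amino member is the bicyclic skeleton of the reactant: a six-membered carbocycle spanned by one bridging oxygen atom. The bridgehead carbons are C4 and C5, and each carries that oxygen and one hydrogen. C4 is bonded to C2 and C6, and C5 is bonded to C7 and C3. Two carbon-carbon double bonds link the bridgeheads, C7-C2 on one side and C6-C3 on the other. C2 bears a cyano group in both members. In both reactions two bonds break, C4-C2 and C5-C7, and no bond forms between atoms that were unbonded. As drawn, C7-C2 rises to a triple bond, C4-C6 and C3-C5 each rise to a double bond, and C6-C3 drops to a single bond. The one group that is changed stands directly on C7, an atom that loses its bond to C5. In the 2-methoxyphenyl member it is a benzene ring joined to C7 through one ring carbon, with a methoxy group on the adjacent ring carbon. In the acetyl(methyl)amino member it is a nitrogen atom joined to C7 and bearing a methyl group and an acetyl group. Each reaction gives two molecules. One is furan, whose ring holds the oxygen with C4, C6, C3 and C5. The other is the alkyne of C7 and C2, which keeps the cyano group and the changed group.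

At 1.0 kcal/mol or less a gap counts as too close to call; either member's barrier starts from the reactant at its lowest located minimum; both kinds of energy rest on the geometries computed at B3LYP-D3(BJ)/def2-SVP, and the harmonic frequencies are computed there too; the numbers compared are barriers at B3LYP-D3(BJ)/def2-SVP in the gas phase; a free energy here means 298.15 K and an ideal gas at 1 atm for every molecule.

The barriers in electronic energy are 33.4 kcal/mol for the 2-methoxyphenyl member and 35.1 kcal/mol for the acetyl(methyl)amino member; the gap is 1.7 kcal/mol, and the lower barrier is the 2-methoxyphenyl member's.

In free energy, the 2-methoxyphenyl member has a barrier of 30.1 kcal/mol and the acetyl(methyl)amino member one of 31.8 kcal/mol; the 2-methoxyphenyl member's is the lower by 1.7 kcal/mol.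

The 2-methoxyphenyl member's barrier moves by -3.3 kcal/mol from electronic energy to free energy, the acetyl(methyl)amino member's by -3.3 kcal/mol; the gap, the acetyl(methyl)amino member's barrier less the 2-methoxyphenyl member's, stays at +1.7 kcal/mol: unchanged to the tenth.

For the 202 pairs counted in this class, which 157 reactions make up, barriers move by 3.7 kcal/mol in the median, gaps by 0.2 kcal/mol, each taken without its sign; in eight of ten pairs the gap moves by 0.5 kcal/mol at most; of the 95 pairs whose gap is called in electronic energy, the order in free energy is the same in 82, the reverse in none and too close to call in 13; this pair is among those counted.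

If a further pair of this class is in question, the gap in electronic energy carries over to free energy as it is, within 0.5 kcal/mol in eight cases of ten; the barriers themselves move at least twice as far: 3.7 kcal/mol in the median against 0.2 kcal/mol; the 0.5 kcal/mol comes from the spread of the gaps' moves and says nothing of the error of the harmonic treatment.

This pair's own move of the gap, 0.0 kcal/mol, lies within the 0.5 kcal/mol that covers eight cases of ten; the pair's order holds: the 2-methoxyphenyl member has the lower barrier in electronic energy and in free energy.

How often such an estimate holds was counted on some computed cases of the class; for further cases it may hold less often.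

The electronic barriers are better taken from ωB97M-V/def2-TZVP, which on the same geometries gives 40.5 kcal/mol for the 2-methoxyphenyl member and 42.8 kcal/mol for the acetyl(methyl)amino member.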